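Which bonds have to be made and broken in `C/[N:7]=[N+:4](\C)[N-:2]C(=O)C(F)(F)F.FC[C:9]#[CH:6]>>C[N:7]1[N:4](C)[N:2](C(=O)C(F)(F)F)[CH:6]=[C:9]1CF`, and how high is the barrier?

As drawn, from left to right, this step is a 1,3-dipolar cycloaddition of an azimine to an alkyne.

Two new bonds have to be made, N7-C9 and N2-C6, and as drawn no bond breaks outright. N7-N4 is a double bond on the left of the arrow and drops to a single bond on the right. C9-C6 is a triple bond on the left and a double bond on the right. N4-N2 is drawn single on both sides.

Now the two molecules. The azimine `C/[N:7]=[N+:4](\C)[N-:2]C(=O)C(F)(F)F` is an open chain of three nitrogen atoms, N7, N4 and N2. N7, at one end, carries a methyl group. N4, in the middle, carries the second methyl group and the formal positive charge. N2, at the other end, carries the formal negative charge and a trifluoroacetyl group, joined through its carbonyl carbon. The alkyne `[CH:6]#[C:9]CF` has two reacting carbons. C6 is the terminal carbon and bears one hydrogen atom. C9 is the internal carbon and bears a fluoromethyl group, a methylene end with one fluorine atom on it.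

The labels fix the pairing: N7, the end with the methyl group, bonds to C9, the carbon with the fluoromethyl group, and N2, the end with the trifluoroacetyl group, bonds to C6, the carbon with the hydrogen atom.

What is new in the product `C[N:7]1[C:9](CF)=[CH:6][N:2](C(=O)C(F)(F)F)[N:4]1C` is a ring of five atoms, closed by these two bonds, with the formal charges gone. N7 now bears C9 beside its methyl group, and N2 bears C6 beside its trifluoroacetyl group.

Both barriers count from the separated molecules, at B3LYP-D3(BJ)/def2-SVP in the gas phase, with geometries and harmonic frequencies of that level; in this class two molecules meet at the saddle point.

Zero-point energy is what a molecule's vibrations keep at absolute zero; a barrier takes in its change from starting point to saddle point.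

The barrier goes from 3.7 kcal/mol in electronic energy to 4.8 kcal/mol with zero-point energy: by +1.1 kcal/mol.

338 reactions counted for the class: a median correction of +1.0 kcal/mol, four in five between +0.7 kcal/mol and +1.3 kcal/mol.

Adding 1.0 kcal/mol to the electronic barrier of each of these reactions gave the one with zero-point energy to within 0.3 kcal/mol in at least four cases in five: the margin to keep.

For this reaction the sum is 4.7 kcal/mol, the computed barrier 4.8 kcal/mol: a gap of 0.1 kcal/mol, inside the margin.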